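Bonds to make and to break, named by their atom labels, are read from this drawing: `Cl[C:5]#[N+:2][O-:7].COC(=O)[C:1]#[C:8]c1ccccc1>>COC(=O)[c:1]1[c:5](Cl)[n:2][o:7][c:8]1-c1ccccc1`. The step drawn here, read from left to right, is a 1,3-dipolar cycloaddition of a nitrile oxide to an alkyne. Two new bonds have to be made, C5-C1 and O7-C8, and the drawing marks no bond as one that breaks. The left side holds two molecules. The nitrile oxide `Cl[C:5]#[N+:2][O-:7]` is a chain of three atoms, O7, N2 and C5, with a chlorine on C5. C5 and N2 share a triple bond, N2 carries a formal plus charge, and O7 carries a formal minus charge. The alkyne `COC(=O)[C:1]#[C:8]c1ccccc1` has its triple bond between C1 and C8. C1 carries a methyl ester through the carbonyl carbon, C8 carries a phenyl ring, and neither alkyne carbon has a hydrogen. The right side is one molecule, the isoxazole `COC(=O)[c:1]1[c:5](Cl)[n:2][o:7][c:8]1-c1ccccc1`, with a five-membered ring of three carbons, one nitrogen and one oxygen. Going round that ring, the atoms run C1, C5, N2, O7, C8, and C8 closes onto C1. The new bond C5-C1 joins the carbon with the chlorine to the carbon with the ester. The new bond O7-C8 joins the oxygen to the carbon with the phenyl ring. C5-N2 and C1-C8, drawn triple on the left, are ring bonds on the right. The product is drawn with no formal charges. Reaction energies are differences between the separate, relaxed molecules of the two sides; the energies are electronic, in the gas phase; both levels are run on one set of geometries, from B3LYP-D3(BJ)/def2-SVP. The reaction energy of this step is -85.0 kcal/mol at B3LYP/def2-SVP, -93.1 kcal/mol at B3LYP-D3(BJ)/def2-SVP; that is a shift of -8.1 kcal/mol. Within the class, over 231 counted steps, shifts run from -8.5 kcal/mol to -5.4 kcal/mol in eight cases of ten, with a median of -7.0 kcal/mol; this step is among those counted and lies inside that span. On a further step of the class, take 7.0 kcal/mol off the value at B3LYP/def2-SVP, and the result estimates its reaction energy at B3LYP-D3(BJ)/def2-SVP, give or take 1.6 kcal/mol (how far the span above reaches from its median); what the margin covers is the shift's spread among the counted steps, not the error of either level. Applied to this step, the rule turns -85.0 kcal/mol into -92.0 kcal/mol (less 7.0 kcal/mol), against -93.1 kcal/mol at B3LYP-D3(BJ)/def2-SVP, 1.1 kcal/mol away, inside the margin.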